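In `C=C/[CH:1]=[N+:5](/C)[O-:8].CC(=O)[C:3](C)=[CH2:7]>>C=C[C@H:1]1[N:5](C)[O:8][CH2:7][C@:3]1(C)C(C)=O`, C1-C3 and O8-C7 have to form, and the double bonds C1-N5 and C3-C7 have to drop to single bonds. As drawn, from left to right, this step is a 1,3-dipolar cycloaddition of a nitrone to an alkene. The nitrone is `C=C/[CH:1]=[N+:5](/C)[O-:8]`: C1 carries one hydrogen and a vinyl group, N5 carries a methyl group and the formal positive charge, and O8 carries the formal negative charge. The alkene is `CC(=O)[C:3](C)=[CH2:7]`: C3 carries a methyl group and an acetyl group, and C7 is a methylene end. The product is `C=C[C@H:1]1[N:5](C)[O:8][CH2:7][C@:3]1(C)C(C)=O`, with a ring of five atoms in the order C1, N5, O8, C7, C3, and the formal charges on N5 and O8 are gone. C1 and C3 are both stereocentres in the drawing. The transition state of this step is endo, with acetyl as the reference group, and s-cis: the oxygen of the carbonyl group on C3 stands on the same side of its bond to C3 as the double bond C3-C7. Barriers are heights above the separated molecules; the geometries are those optimised in the gas phase, and a solvent model enters by single-point energies on them; all barriers rest on electronic energies from B3LYP-D3(BJ)/def2-SVP. From the gas phase to a conductor-like polarizable continuum model of acetonitrile this step's barrier goes from 5.9 kcal/mol to 9.8 kcal/mol: the change of medium shifts the barrier by +3.9 kcal/mol. With 489 steps of this class counted, this change of medium moves the barrier by +3.0 kcal/mol in the median; +1.6 kcal/mol to +4.4 kcal/mol covers eight of ten steps; this step belongs to those counted and lies within that span. As for a further step of this class, its barrier in the gas phase plus 3.0 kcal/mol stands for the one in the conductor-like model of acetonitrile; the margin on that is 1.4 kcal/mol (so far does the span reach from its median); what the margin covers is the shift's spread among the counted steps, not a model's error. Carried out on this step, the rule gives 5.9 kcal/mol plus 3.0 kcal/mol, that is 8.9 kcal/mol; in the conductor-like model of acetonitrile the calculation finds 9.8 kcal/mol, so that 0.9 kcal/mol lies between the two, inside the margin; the barrier in the gas phase, left as it is, lies 3.9 kcal/mol from the value computed in the conductor-like model of acetonitrile.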